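Groups on the reacting atoms, read off `CC(C)[C:6]1=[CH:4][C@@H:1](C)[S:2](=O)(=O)[CH2:3]1>>CC(C)[C:6](/[CH:4]=[CH:1]\C)=[CH2:3].O=[S:2]=O`: C1 carries a methyl group and one hydrogen and is a stereogenic carbon, C3 is a plain methylene with two hydrogens, C4 carries one hydrogen, C6 carries an isopropyl group, and S2 carries two oxo oxygens. The reactant is a cyclic sulfone, a five-membered ring of one sulfur and four carbons with one double bond in the ring. Going round it: S2 is joined to C1 and to C3, C1 is joined to C4, C3 is joined to C6, and the ring double bond joins C4 and C6. The isopropyl group stands next to the methylene C3, and the methyl group stands directly on C1. In the reaction, C1-S2 and C3-S2 break, the ring opens on each side of the sulfur, and S2 leaves with its two oxygens as sulfur dioxide. C1-C4 rises to a double bond, C6-C3 rises to a double bond, and C4-C6 drops to a single bond. The new hydrocarbon is an open-chain diene in which C3 is a methylene end and C1 bears its methyl group and a hydrogen on a new alkene carbon.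

A card (the numbers of one class's reactions, counted together) of this reaction's class rests on 35 reactions that we have computed ourselves; each is, as drawn, a cheletropic loss of sulfur dioxide from a 3-sulfolene to a diene; they all start from a 3-sulfolene with a methyl group on a saturated ring carbon and a group on a double-bond carbon; of each the card counts the path that forms the new stereogenic double bond in the (Z) form. What changes across the card's reactions: the group on the double-bond carbon farther from the methyl group; apart from that they are drawn alike. The level is ωB97M-V/def2-TZVP//B3LYP-D3(BJ)/def2-SVP in the gas phase, the energies are electronic, and a barrier counts from the minimum at the reactant end of the path. From 36.5 kcal/mol to 39.0 kcal/mol run the middle eight tenths of the card's barriers; the median of all is 37.7 kcal/mol. Tried on its own members, each left out in turn, the median of the others misses the calculated barrier by 0.9 kcal/mol on the mean; 94% of these estimates lie within two kcal/mol. For this reaction the estimate, the median of the other members, is 37.7 kcal/mol. This reaction's barrier from the calculation itself is 38.7 kcal/mol. This barrier lies inside the span in which eight of ten of the card's barriers lie. The estimate came out 1.0 kcal/mol too low, a miss about as large as the card's mean error of 0.9 kcal/mol. For the two breaking bonds the card keeps two counts: one of the shorter and one of the longer in each reaction; at the saddle point, the shorter breaking bond (C3-S2 here) measures 2.16 Å to 2.30 Å in eight of ten of the card's reactions, 2.24 Å by the card's estimate and 2.23 Å in the calculation; the longer breaking bond (C1-S2 here) measures 2.42 Å to 2.52 Å in eight of ten of the card's reactions, 2.47 Å by the card's estimate and 2.46 Å in the calculation.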